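`Cl/[CH:7]=[CH:5]/[CH:9]=[CH2:4].COC(=O)[C:1](Cl)=[CH2:6]>>COC(=O)[C@@:1]1(Cl)[CH2:4][CH:9]=[CH:5][C@@H:7](Cl)[CH2:6]1`

`Cl/[CH:7]=[CH:5]/[CH:9]=[CH2:4].COC(=O)[C:1](F)=[CH2:6]>>COC(=O)[C@@:1]1(F)[CH2:4][CH:9]=[CH:5][C@@H:7](Cl)[CH2:6]1`

The two reactions drawn here belong to one class: read from left to right, each is a Diels-Alder reaction.

A single atom separates the two structures: the halogen on C1 of the dienophile is chlorine in the chloro member and fluorine in the fluoro member. Everything else in the drawings is common to both. The diene is a butadiene with a chlorine atom on its terminal carbon C7; its chain runs C7, C5, C9, C4, with C5-C7 and C4-C9 as its double bonds, joined through the single bond C9-C5. The dienophile is a methyl acrylate: C1 carries the halogen and the methyl ester group, and C1-C6 is its double bond, ending in the methylene carbon C6. In both members two bonds form, C4-C1 and C7-C6. Each of C4-C9, C5-C7 and C1-C6 drops to a single bond, and C9-C5 rises to a double bond. The changed halogen sits on an atom that takes up a new bond: C1 is one end of C4-C1. Each product is a cyclohexene, a six-membered ring of C1, C4, C9, C5, C7 and C6 with its double bond at C9-C5. C1 bears the ester group and the halogen of its member, C7 bears chlorine, and the methylene carbon C6 lies between them.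

No structure is optimised anew for either level: the geometries are those of B3LYP-D3(BJ)/def2-SVP; no lower barrier is named where the two lie within 1.0 kcal/mol; either member's barrier starts from the separated molecules; electronic energy and the gas phase apply to every barrier here.

At M06-2X/def2-TZVP one finds a barrier of 17.2 kcal/mol for the chloro member and of 18.3 kcal/mol for the fluoro member: the two lie 1.1 kcal/mol apart, and the chloro member has the lower barrier.

At ωB97M-V/def2-TZVP the barrier is 17.8 kcal/mol for the chloro member and 19.2 kcal/mol for the fluoro member, a gap of 1.4 kcal/mol with the chloro member as the lower.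

With the change of level the chloro member's barrier moves by +0.6 kcal/mol and the fluoro member's by +0.9 kcal/mol; the gap, the fluoro member's barrier less the chloro member's, goes from +1.1 kcal/mol to +1.4 kcal/mol: a move of 0.3 kcal/mol.

Among 3,577 counted pairs that 3,821 reactions of the class form, a barrier's move has a median size of 0.8 kcal/mol, a gap's move one of 0.2 kcal/mol, and eight of ten gaps move by no more than 0.3 kcal/mol; where the gap is called at M06-2X/def2-TZVP, in 1,957 pairs, the order holds at ωB97M-V/def2-TZVP in 1,832, turns in none and is too close to call in 125; this pair is among those counted.

If a further pair of this class is in question, the gap at M06-2X/def2-TZVP carries over to ωB97M-V/def2-TZVP as it is, within 0.3 kcal/mol in eight cases of ten; the barriers themselves move at least twice as far: 0.8 kcal/mol in the median against 0.2 kcal/mol; these numbers are on the change of level alone, not on how true either level is.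

With 0.3 kcal/mol, the move of this pair's gap lies within the allowance of 0.3 kcal/mol; the chloro member has the lower barrier at M06-2X/def2-TZVP and at ωB97M-V/def2-TZVP alike: the order holds.

How often such an estimate holds was counted on some computed cases of the class; for further cases it may hold less often.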